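At the reactant end of the path, before any bond has started to change, nothing joins the two molecules of this step. The reaction as drawn is `COC(=O)[c:4]1c(=O)o[cH:3][cH:1][cH:8]1.C[C:7](F)=[CH2:2]>>COC(=O)[C@:4]12C(=O)O[C@H:3]([CH:1]=[CH:8]1)[C@:7](C)(F)[CH2:2]2`. The step drawn here, read from left to right, is a Diels-Alder reaction of a 2-pyrone with an alkene.

One of the two molecules, `COC(=O)[c:4]1c(=O)o[cH:3][cH:1][cH:8]1`, is a six-membered ring of five carbon atoms and one oxygen atom. Going round it from the ring oxygen, one meets C3, C1, C8, C4 and then the lactone carbonyl carbon, which is bonded to the ring oxygen again. Written with localised bonds, the ring has its two carbon-carbon double bonds at C4-C8 and C1-C3, with the single bond C8-C1 between them. The four carbon atoms C4, C8, C1 and C3 are thus the diene, and C3 and C4 are its ends. These two ends differ as drawn. C3 carries one hydrogen and is bonded to the ring oxygen. C4 carries no hydrogen: it bears the methyl ester group and is bonded to the lactone carbonyl carbon, so two carbonyl groups stand on this one atom. C1 and C8 each carry one hydrogen.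

The other molecule, `C[C:7](F)=[CH2:2]`, is a small alkene with its double bond at C2-C7. C2 is a methylene end with two hydrogens. C7 carries no hydrogen: it bears a fluorine atom and a methyl group.

The drawing pairs the ends in one way: the methylene end C2 goes to the ester-bearing C4, and the fluorine-bearing C7 goes to C3, next to the ring oxygen. C4-C2 forms and C3-C7 forms, and no bond is drawn as breaking. C2-C7 drops to a single bond, as do C4-C8 and C1-C3, while C8-C1 rises to a double bond.

The product, `COC(=O)[C@:4]12C(=O)O[C@H:3]([CH:1]=[CH:8]1)[C@:7](C)(F)[CH2:2]2`, is bicyclic. C4 and C3 are its bridgeheads, and three bridges of two atoms each link them: C8 and C1, now joined by the double bond; C2 and C7; and the lactone carbonyl carbon with the ring oxygen. C4 is now bonded to four carbon atoms: the ester carbon, the lactone carbonyl carbon, C8 and C2. C3 keeps its hydrogen and its oxygen. C7 keeps its fluorine atom and its methyl group, and the ester group stays on C4.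

A bond's progress is the share made of its change in Wiberg bond order from end to end of the path; the energies, electronic, in the gas phase, at B3LYP-D3(BJ)/def2-SVP, count from the complex of the two partners. 26.0 kcal/mol is the barrier, -17.7 kcal/mol the reaction energy. The saddle point has C4-C2 at 2.26 Å (bond order 0.35) and C3-C7 at 2.15 Å (bond order 0.38). 39%: so far, on the mean, the two forming bonds have come at the saddle point; over 181 steps of the class, computed alike, the median is 40%, and the middle eight tenths run from 37% to 43%: this step lies inside that span. Halved at the median of their reaction energies, -14.4 kcal/mol, these steps show a median of 40% at the saddle points of the more downhill half and of 41% in the other half: within a point of each other: in this class the two halves do not part; this step is of the more downhill half. Three classes, computed alike and ordered by their median reaction energies, each with that median and, behind it, the median of how far the bonds have come at its saddle points: 156 steps of the kind a reduction of a carbonyl group by a borane (hydride from boron to carbon): -41.2 kcal/mol, 31%; this step's own class, 181 steps: -14.4 kcal/mol, 40%; 60 steps of the kind a loss of carbon dioxide from a 4-alkylidene beta-lactone to an allene: -3.3 kcal/mol, 61%. In this step's class the bonds have come within 3 points of the class's median in eight of ten or more of the steps: so much to allow for on a next step of the class. This step's reaction energy is better taken from ωB97M-V/def2-TZVP, which on the same geometries gives -25.3 kcal/mol. At ωB97M-V/def2-TZVP the median reaction energy for this step's class would be about -21 kcal/mol in place of -14.4 kcal/mol.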